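I look first at what stays the same. The butyl group stays on the pyrazole ring. The aminobenzoxazole stays on that ring too. The amino group stays on the pyrimidine ring, and the two rings stay fused. Here is the step, a heteroaryl iodide meeting a copper complex: `CCCCn1nc(-c2ccc3oc(N)nc3c2)c2c1nc(N)n[c:3]2[I:4].[Cu:1]<-1([O:2]C)<-[n]2c(cc(cc2)C(C)(C)C)-c2cc(C(C)(C)C)cc[n]21>>[Cu:1]<-1(<-[n]2ccc(C(C)(C)C)cc2-c2[n]1ccc(c2)C(C)(C)C)([I:4])([c:3]1nc(N)nc2c1c(nn2CCCC)-c1cc2nc(N)oc2cc1)[O:2]C`

A neural network potential named OrbMol v2 gave the energies and geometries. Now I read the moving part. I4 sits on C3, and C3 sits in the pyrimidine ring beside a ring nitrogen. At the start Cu1 bears di-tert-butylbipyridine and methoxide. At the start the two molecules form a single complex. In the drawing Cu1-C3 and Cu1-I4 form while C3-I4 breaks. What happens here is an oxidative addition of an aryl halide to a neutral copper complex. All three points were treated with paired spins, as a singlet.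

The forecaster saw the structures, the type of step, the method and a remark on the start, but no number. The forecaster judged the metal electron-rich, with the strongly donating methoxide and the bipyridine, enriched by its tert-butyl groups, pushing density into the copper d orbitals. It reasoned that C3, on an electron-poor fused pyrimidine next to a ring nitrogen, offered a good acceptor orbital, and it expected negative charge to build on the heteroaryl ring and iodine at the saddle point. Against this, it weighed the reluctance of copper to give up its filled shell, a crowded product centre, and contacts between the ring amine and the methoxide oxygen that were partly lost on the way up. It also reasoned that the gas phase gave no help with charge separation, and it expected a moderate-to-high barrier. It judged the step uphill, with copper poorly stabilised in the product despite strong Cu1-C3 and moderate Cu1-I4 bonds replacing a weak C3-I4 bond. From that uphill course it reasoned that the saddle point lay fairly late, with Cu1-C3 nearly formed and C3-I4 well stretched.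

OrbMol v2 was fitted to ωB97M-V/def2-TZVPD, and a small network trained at that level on like steps corrected the electronic energies. The electronic energies hold no zero-point energy. The zero is the starting form, with gas-phase electronic energy. My first number is a climb of 20.3 kcal/mol to the saddle point. Just one starting arrangement and conformer of the partners was followed. For the barrier the forecast came to 23.0 kcal/mol, 2.7 kcal/mol too high. At the start the aryl halide lies beside the complex and is not bound to Cu1, so the barrier holds its whole approach. Now I turn to the end of the step. Counted from the start, the final form is 10.2 kcal/mol higher. The guess for end minus start, 7.0 kcal/mol, ended up 3.2 kcal/mol too low. From there I find a barrier of 10.1 kcal/mol for the way back.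

Next I check the breaking bond. At the saddle point C3-I4 comes to 2.31 Å; it is 2.10 Å in the first minimum and 3.09 Å in the second minimum. The forecast of 2.45 Å for C3-I4 at the saddle lay 0.14 Å too long. Then I check the new bonds at the metal. Cu1-C3 moves from 2.05 Å at the saddle point to 1.87 Å in the second minimum. The guess of 2.00 Å for Cu1-C3 in the transition structure ended up 0.05 Å too short. Cu1-I4 goes from 2.58 Å in the transition structure to 2.50 Å in the second minimum. The methoxide stays on the metal as well. Cu1-O2 passes from 1.93 Å at the saddle point to 1.87 Å in the second minimum. Last, I read the angles. At the saddle point the angle C3-Cu1-I4 is 59°, in the second minimum 89°. The angle O2-Cu1-C3 is 90° at the saddle point and 79° in the second minimum. Only this one step of the cycle was computed. At the end of this step one nitrogen of the chelating ligand is held only loosely by copper.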